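Before any calculation, the forecaster saw the drawn structures, the bonds that change, the level and the medium, and saw no number from the calculation. The reaction as drawn is `CCC(=O)[N-:3][N+:2](C)=[CH2:1].CO[CH:6]=[CH2:5]>>CCC(=O)[N:3]1[N:2](C)[CH2:1][C@@H:6](OC)[CH2:5]1`. As drawn, from left to right, this step is a 1,3-dipolar cycloaddition of an azomethine imine to an alkene. Partner A is `[CH2:1]=[N+:2](C)[N-:3]C(=O)CC`, which bears C1, N2 and N3, and partner B is `[CH2:5]=[CH:6]OC`, which bears C5 and C6. In partner A, C1 is a methylene carbon joined by a double bond to N2. N2 bears a methyl group and a formal positive charge, and it is joined by a single bond to N3, which bears a formal negative charge and a propanoyl group. In partner B, C6 bears a methoxy group and is joined by a double bond to the terminal methylene carbon C5. Two new bonds appear, C1-C6 and N3-C5, so a ring closes. In the same step C1-N2 drops to a single bond, and C6-C5 drops to a single bond. The product is a five-membered ring that holds two adjacent nitrogen atoms and carries no formal charges.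

The forecaster reasoned that the propanoyl group on N3 would lower the empty orbital of the dipole. That effect should make the methylene end C1 the electrophilic site. The methoxy group on C6 should push electron density onto C5. The forecaster judged the resulting pairing to be electronically imperfect, since the nucleophilic C5 would meet the anionic N3. A barrier somewhat above that of a well-matched pair should result. The forecaster concluded on a single figure for the barrier from this reasoning. The carbon-carbon bond was expected to be the tighter of the two new bonds at the transition state. The forecaster thought that C1 would carry the large coefficient of the empty orbital and that C6 would offer meaningful occupied density. N3-C5 should remain appreciably longer. The forecaster guessed one length for each of the two bonds. The forecaster reasoned that bond formation would be well advanced and still incomplete at the saddle point. A central transition state was expected.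

The calculation starts with the shape of the route: the path has a single stage. The transition state on this route is exo. Its optimised structure has C1-C6 measuring 2.16 Å at the transition state. The forecast of 2.20 Å for C1-C6 turned out 0.04 Å too long, which counts as a hit. Across the ring, the same structure has N3-C5 measuring 2.21 Å. The forecast of 2.40 Å for N3-C5 turned out 0.19 Å too long. For comparison, the closed ring has C1-C6 measuring 1.53 Å at the product end of the path and N3-C5 measuring 1.46 Å.

How far have the bonds come at the saddle point? By bond order is meant the Wiberg bond order in the IAO basis, by charge the IAO charge, at B3LYP-D3(BJ)/def2-SVP. The two new bonds stand at a bond order of 0.39 for C1-C6 at the transition state and a bond order of 0.33 for N3-C5. The two bonds drawn double in the partners stand at a bond order of 1.35 for C1-N2 and a bond order of 1.47 for C6-C5. C1-C6 has made 40% of its change in bond order, and N3-C5 has made 33% of its change in bond order. The two forming bonds have made 37% of their change in bond order on average. The blind forecast that the transition state would be central does not hold: this is an early transition state.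

The charges on the two atoms of the nitrogen-carbon bond come next. N3 carries a charge of -0.40 e on N3 at the reactant end of the path and a charge of -0.30 e on N3 at the transition state. The terminal alkene carbon carries a charge of -0.41 e on C5 at the reactant end of the path and a charge of -0.29 e on C5 at the transition state. Between the two molecules, partner A has taken up 0.03 e of charge at the transition state, and partner B has given up 0.03 e of charge at the transition state.

The energies remain. The setting, unless another is named: electronic energy, ωB97M-V/def2-TZVP//B3LYP-D3(BJ)/def2-SVP, the gas phase, with a barrier measured from the complex of the two partners. For the whole step, the calculation returns a reaction energy that comes to -37.6 kcal/mol between the minima at the two ends of the path, in electronic energy at ωB97M-V/def2-TZVP//B3LYP-D3(BJ)/def2-SVP in the gas phase. Continuum surroundings enter through two media and two models. The barrier, counted from the separated molecules, rises by 1.1 kcal/mol on the way from the gas phase into a conductor-like polarizable continuum model of toluene, at B3LYP-D3(BJ)/def2-SVP, in electronic energy. The barrier, counted from the separated molecules, moves by 0.5 kcal/mol on the way from the gas phase into the SMD (solvation model based on density) continuum model of toluene, at B3LYP-D3(BJ)/def2-SVP, in electronic energy: the two values count as about the same. The barrier, counted from the separated molecules, rises by 2.0 kcal/mol on the way from the gas phase into a conductor-like polarizable continuum model of acetonitrile, at B3LYP-D3(BJ)/def2-SVP, in electronic energy. The barrier, counted from the separated molecules, rises by 1.4 kcal/mol on the way from the gas phase into the SMD (solvation model based on density) continuum model of acetonitrile, at B3LYP-D3(BJ)/def2-SVP, in electronic energy. Back in the gas-phase picture, the choice of functional and basis set is the last question. Here, keeping the structures of the saddle point and of the minima on both sides as B3LYP-D3(BJ)/def2-SVP gave them, the barrier in electronic energy above the complex of the two partners in the gas phase is 16.0 kcal/mol at B3LYP-D3(BJ)/def2-SVP, 15.6 kcal/mol at B3LYP-D3(BJ)/6-31G(d), 16.1 kcal/mol at PBE0-D3(BJ)/def2-TZVP, 20.1 kcal/mol at ωB97X-D/6-311+G(d,p) and 20.1 kcal/mol at ωB97M-V/def2-TZVP. The blind forecast of 16.0 kcal/mol for the barrier in electronic energy above the complex of the two partners at ωB97M-V/def2-TZVP//B3LYP-D3(BJ)/def2-SVP in the gas phase turned out 4.1 kcal/mol too low.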